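Let us begin with what the forecaster could see, and what stayed hidden. It had the two structures, the list of bonds that change, the method and the medium. It had no energy, no distance and no bond order from the calculation.

We draw the reactant, `C[c:8]1[n:1][o:3][c:9](N)[cH:7]1`, a five-membered ring with a methyl group on C8, an amino group on C9 and H7 on C7. The product is `C[C:8]([N:1]=[O:3])=[C:7]=[CH:9]N`, an open chain. Reading one against the other, C7-H7 breaks, C9-H7 forms, and O3-C9 breaks, so the ring is gone and the hydrogen now sits on the carbon that carries the amino group. A nitroso group stays on C8, and C8, C7 and C9 make a cumulated chain.

Now the forecaster's reasoning. The forecaster reasoned that the ring's special stabilization would be given up and that a cumulated chain would be costly to build. It expected the product to lie high above the reactant. From that it expected a late transition state, with the ring largely opened and the hydrogen well on its way. The forecaster pictured the hydrogen bridging C7 and C9 in a three-centre arrangement, which it expected to add to the cost of ring cleavage. The amino group, in the forecaster's view, would help only slightly by pushing its lone pair toward C9. The barrier should therefore be very high. The new bond to hydrogen was expected to be stretched but clearly formed, and the carbon-oxygen bond was expected to be long.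

We turn to the geometry of the saddle point. The calculation gives lengths of 1.17 Å for C9-H7 and 1.64 Å for C7-H7 and 1.45 Å for O3-C9 at the transition state. For reference, the ring starts with O3-C9 measuring 1.34 Å at the reactant end of the path, and the hydrogen begins with C7-H7 measuring 1.09 Å.

How far has each bond travelled? A word on terms: by bond order is meant the Wiberg bond order in the IAO basis, by charge the IAO charge, at B3LYP-D3(BJ)/def2-SVP. The calculation finds that C7-H7 has covered 80% of the way to its product bond order at the transition state, and that C9-H7 has covered 76% of the way to its product bond order. For the ring bond, O3-C9 has covered 25% of the way to its product bond order. On the sequence, along the path C7-H7 changes before O3-C9, and along the path O3-C9 lags behind C9-H7. The calculation also finds that the path has a single stage.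

Now we need energies, and the convention goes on the board once: energies are given in electronic energy at M06-2X/def2-TZVP//B3LYP-D3(BJ)/def2-SVP in the gas phase, unless something else is named, and a barrier is counted from the minimum at the reactant end of the path. The calculation gives an 86.0 kcal/mol barrier in electronic energy above the minimum at the reactant end of the path at M06-2X/def2-TZVP//B3LYP-D3(BJ)/def2-SVP in the gas phase. The far side of the path comes with a reaction energy of 68.1 kcal/mol in electronic energy between the minima at the two ends of the path at M06-2X/def2-TZVP//B3LYP-D3(BJ)/def2-SVP in the gas phase.

We go through the guesses one at a time. On the climb: the blind forecast of 72.0 kcal/mol for the barrier in electronic energy above the minimum at the reactant end of the path at M06-2X/def2-TZVP//B3LYP-D3(BJ)/def2-SVP in the gas phase came out 14.0 kcal/mol too low. On the character of the saddle point: the blind forecast that the transition state would be late holds: the transition state is late. On the new bond to hydrogen: the blind forecast of 1.35 Å for C9-H7 at the transition state came out 0.18 Å too long. On the ring bond: the forecast of 2.05 Å for O3-C9 came out 0.60 Å too long.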